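Notes on one swapped group. As drawn, the pentafluorophenyl case is `C/[N:3]=[N+:8](\C)[N-:1]c1c(F)c(F)c(F)c(F)c1F.Br[C:6]#[CH:2]>>C[N:3]1[N:8](C)[N:1](c2c(F)c(F)c(F)c(F)c2F)[CH:2]=[C:6]1Br`. On the left, N1 carries the formal negative charge and the pentafluorophenyl group, N8 carries the formal positive charge and a methyl group, and N3 carries the other methyl group. In the alkyne, C6 bears the bromine and C2 bears the hydrogen. The other member starts from `C/[N:3]=[N+:8](\C)[N-:1]C(=O)C(F)(F)F`, with the trifluoroacetyl group on N1 and everything else unchanged. The variation sits directly on an atom that gains a bond. N1-C2 and N3-C6 form, and the five atoms N1, N8, N3, C6 and C2 close to a ring. N3-N8 drops to a single bond, and C6-C2 goes from triple to double as drawn.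

The forecaster reasoned that N1 would do the nucleophilic work on the alkyne. It reasoned that the trifluoroacetyl group would spread the charge of N1 onto the carbonyl oxygen, much as in an amide. Forming N1-C2 would then break up that conjugation and should raise the barrier. The pentafluorophenyl group was thought to withdraw charge through the framework of the ring and to conjugate weakly with N1. The forecaster expected the charge on N1 to stay localised and reactive there. The forecaster concluded that the pentafluorophenyl member would have the lower barrier by a clear margin.

Barriers are counted from the separated molecules; unless something else is named they are given in electronic energy, in the gas phase, at ωB97M-V/def2-TZVP//B3LYP-D3(BJ)/def2-SVP. The blind forecast that the pentafluorophenyl member would have the lower barrier does not hold: the barrier in electronic energy above the separated molecules at ωB97M-V/def2-TZVP//B3LYP-D3(BJ)/def2-SVP in the gas phase for the trifluoroacetyl member, 11.9 kcal/mol, is lower than that for the pentafluorophenyl member, 15.5 kcal/mol. As for the size of the gap, the blind forecast of 4.0 kcal/mol for the gap by which the pentafluorophenyl member would lie below the other, both barriers taken in electronic energy above the separated molecules at ωB97M-V/def2-TZVP//B3LYP-D3(BJ)/def2-SVP in the gas phase, came out 7.6 kcal/mol too large. In the calculation, the barrier in electronic energy above the separated molecules at ωB97M-V/def2-TZVP//B3LYP-D3(BJ)/def2-SVP in the gas phase of the pentafluorophenyl member lies 3.6 kcal/mol above that of the trifluoroacetyl member.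

Next, each transition state, one forming bond at a time. The bond orders are of Wiberg's kind, in the IAO basis, at B3LYP-D3(BJ)/def2-SVP. The changed group stands on N1. The bond to ask about then is N1-C2, and with it the mean over both forming bonds. The two members are about the same in the mean share of their change in bond order that the two forming bonds have made and the share of its change in bond order that N1-C2 has made, all at the transition state. The other forming bond is N3-C6, at the opposite end of the three-nitrogen chain from the group. Over at that end of the chain, the share of its change in bond order that N3-C6 has made at the transition state of the pentafluorophenyl member, 34%, is larger than that at the transition state of the trifluoroacetyl member, 28%. Within the trifluoroacetyl member alone, at the transition state of the trifluoroacetyl member, N1-C2 and N3-C6 are about equally far along. How evenly do the two forming bonds move in each member? The synchronicity at the transition state of the pentafluorophenyl member, 0.90, is smaller than that at the transition state of the trifluoroacetyl member, 0.98. On position along the path, the transition state is early in both members.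

The step ends at the five-membered ring, for the pentafluorophenyl member `C[N:3]1[C:6](Br)=[CH:2][N:1](c2c(F)c(F)c(F)c(F)c2F)[N:8]1C`, with the bromine on C6 next to N3. For the energy of the whole step, the reaction energy in electronic energy between the separate, relaxed molecules of the two sides at ωB97M-V/def2-TZVP//B3LYP-D3(BJ)/def2-SVP in the gas phase for the pentafluorophenyl member, -56.2 kcal/mol, is higher than that for the trifluoroacetyl member, -66.3 kcal/mol. For comparison, the barrier in electronic energy above the separated molecules at B3LYP-D3(BJ)/def2-SVP in the gas phase for the pentafluorophenyl member, 9.0 kcal/mol, is higher than that for the trifluoroacetyl member, 5.9 kcal/mol.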